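In `C1COC([C:7]#[N+:4][S-:2])O1.C[C:3](CC(F)(F)F)=[O:1]>>C[C@:3]1(CC(F)(F)F)[C:7](C2OCCO2)=[N:4][S:2][O:1]1`, two bonds have to be made, C7-C3 and S2-O1, and none has to be broken outright. The step drawn here, read from left to right, is a 1,3-dipolar cycloaddition of a nitrile sulfide to a carbonyl group. This way round is one of two ways in which these two partners could add; calculation alone does not settle which way such partners take in an experiment. The nitrile sulfide is a chain of three atoms, C7, N4 and S2. As drawn, C7 is triply bonded to N4, N4 carries a formal positive charge and S2 a formal negative charge. Beyond the chain, C7 bears a dioxolane ring, joined through the ring carbon that sits between the two ring oxygens. The ketone has its carbonyl carbon C3 double-bonded to O1. C3 also bears a methyl group and a methylene group, and that methylene leads on to a trifluoromethyl group. C7, the carbon end of the chain, forms the new bond C7-C3 to the carbonyl carbon. S2, the sulfur end, forms the new bond S2-O1 to the carbonyl oxygen. C3-O1 drops to a single bond. C7-N4 drops from a triple bond to a double bond, and the two formal charges are gone from the drawing. The product has a new five-membered ring made of two carbons, one nitrogen, one sulfur and one oxygen. In it, C3 bears four different groups and is a stereocentre, drawn with one definite configuration, and O1 now links C3 to S2. Measured from the separated molecules, the two barriers share one level, B3LYP-D3(BJ)/def2-SVP, which also gave geometries and harmonic frequencies; each gas counts as ideal, 1 atm, 298.15 K; in this class two molecules meet at the saddle point. The Gibbs free energy of activation is the electronic barrier plus the changes in zero-point energy and thermal enthalpy, plus the entropy term, which is minus the temperature times the change in entropy. The electronic barrier of this step, 11.1 kcal/mol, becomes 27.5 kcal/mol in free energy: the correction amounts to +16.4 kcal/mol. At the saddle point the two partners travel and tumble as one body; the free motion that is lost shows in the entropy term, +15.9 kcal/mol by itself. Four in five corrections among 52 counted steps of this class fall between +12.3 kcal/mol and +15.1 kcal/mol; the median is +13.8 kcal/mol; the step told here lies over that range. With only the electronic barrier of a further step in hand: add 13.8 kcal/mol, keep 1.5 kcal/mol as margin; at least four of five counted steps lay inside. For this step the sum is 24.9 kcal/mol, the computed barrier 27.5 kcal/mol: a gap of 2.6 kcal/mol, outside the margin.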